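What barrier and what bond lengths at the transition state should I reckon with for this step: `CSc1ccc2c(c1Cl)CN(S(=O)(=O)NS(=O)(=O)N1CCc3ccc([S@@:4]([CH2:9][CH:1]=[CH2:8])=[O:3])c(Cl)c3C1)CC2>>c1(Cl)c2c(CCN(C2)S(NS(N2CCc3c(C2)c(c(cc3)SC)Cl)(=O)=O)(=O)=O)ccc1[S:4][O:3][CH2:8][CH:1]=[CH2:9]`?

On seeing the structures, the forecaster pictured one concerted step with a cyclic transition state, and it reasoned that the chain with the two sulfonyl groups and the second ring system would act only as a spectator. It thought that the aryl group on sulfur should stabilise the developing sulfur centre by conjugation, and it expected this to lower the barrier modestly. The forecaster thought that the ortho chlorine would add mild inductive withdrawal, and it reasoned that this would slightly favour breaking C9-S4. The forecaster reasoned that this sulfoxide should racemise on moderate heating, so the step should be fairly easy. The forecaster also reasoned that nothing would stabilise charge in the gas phase, and it weighed this in fixing its barrier. For the geometry, the forecaster expected C9-S4 to be heavily stretched because sulfur-carbon bonds are long and weak. It expected C8-O3 to be well short of complete.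

Now set the two drawn structures side by side, patiently. In the reactant S4 carries O3, the aryl ring and the allyl carbon C9. In the product S4 is bonded to O3 and the aryl ring, O3 is bonded to C8, and C9 and S4 are no longer bonded. As drawn, the step is a [2,3]-sigmatropic shift of an allyl sulfoxide.

Now to the calculation. Both energies and geometries were taken from OrbMol v2, which is a neural network potential. For everything that comes next, the measure is gas-phase electronic energy, from the minimum on the reactant side.

Take the height of the step first. The calculation arrives at a 23.9 kcal/mol barrier. The blind guess of 20.0 kcal/mol for the barrier lies 3.9 kcal/mol under the calculated value. The energy balance of the step is a 0.2 kcal/mol reaction energy from start to end of the path. The path was followed from a single starting conformer.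

Next, the bonds at the transition state. The Wiberg bond orders were computed with GFN2-xTB. On the allyl carbons the saddle point has a bond order of 1.50 for C1-C9 at the saddle, next to a bond order of 1.44 for C8-C1. Between sulfur and oxygen there is a bond order of 1.59 for S4-O3. The bond that breaks and the bond that forms show a bond order of 0.36 for C9-S4 and a bond order of 0.35 for C8-O3.

Now the lengths, taking the breaking bond on its own. The reactant has C9-S4 at 1.83 Å at the reactant end of the path, and the saddle point has C9-S4 measuring 2.43 Å in the transition state. The forecast of 2.40 Å for C9-S4 is 0.03 Å shorter than the calculated value. For the new bond, the product has a C8-O3 separation of 1.44 Å at the product end, and the saddle point has C8-O3 of length 2.00 Å in the transition structure. The forecast of 2.10 Å for C8-O3 is 0.10 Å longer than the calculated value. The potential imitates ωB97M-V in def2-TZVPD. To match DFT on steps of this kind, the energy of the saddle point was lowered by three tenths of a kcal/mol.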